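Student: How high is the barrier of this allyl shift, and from where is it counted?

Tutor: Begin with the drawn structures. In `O=Cc1c[c:3]([O:8][CH2:9][CH:1]=[CH2:2])[cH:5][cH:10][cH:6]1` the ether oxygen O8 sits on ring carbon C3 and carries the allyl chain C9, C1, C2. Next to C3 stands C5, which bears only a hydrogen, and the formyl group hangs on the ring carbon across from C5. To reach `O=CC1=C[C:3](=[O:8])[C@@H:5]([CH2:2][CH:1]=[CH2:9])[CH:10]=[CH:6]1`, the C5-C2 bond forms and the O8-C9 bond breaks. The atoms O8, C9, C1, C2, C5 and C3 make up the six-membered ring of the transition state, which has the boat shape.

From the structures one would expect the new carbonyl group and the new carbon-carbon bond to pay for themselves. The forecaster reasoned that the lost delocalisation of the benzene ring should outweigh that payment, so that the dienone should lie above the ether. It thought that conjugation of the formyl group with the dienone would give a part of the cost back. For the barrier, the forecaster argued that the ring should begin to give up its delocalisation while C5 is being bonded. The forecaster judged that the boat should cost extra over a chair through poorer overlap. The formyl group was expected to matter hardly at all for the climb.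

Now the convention: energies are given in electronic energy at ωB97M-V/def2-TZVP//B3LYP-D3(BJ)/def2-SVP in the gas phase, unless something else is named, and a barrier is counted from the reactant at its lowest located minimum. For the product side, the blind forecast of 8.0 kcal/mol for the reaction energy in electronic energy between the separate, relaxed molecules of the two sides at ωB97M-V/def2-TZVP//B3LYP-D3(BJ)/def2-SVP in the gas phase was 2.9 kcal/mol too low. The climb to the saddle point comes out as a 45.7 kcal/mol barrier in electronic energy above the reactant at its lowest located minimum at ωB97M-V/def2-TZVP//B3LYP-D3(BJ)/def2-SVP in the gas phase. The blind forecast of 37.0 kcal/mol for the barrier in electronic energy above the reactant at its lowest located minimum at ωB97M-V/def2-TZVP//B3LYP-D3(BJ)/def2-SVP in the gas phase was 8.7 kcal/mol too low.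

The starting point of the count is one choice. Counted along the path itself, the same saddle point has a 44.7 kcal/mol barrier in electronic energy above the minimum at the reactant end of the path at ωB97M-V/def2-TZVP//B3LYP-D3(BJ)/def2-SVP in the gas phase.

The level is the other choice. On unchanged geometries, going from B3LYP-D3(BJ)/def2-SVP to B3LYP/6-31G(d)//B3LYP-D3(BJ)/def2-SVP, in electronic energy in the gas phase, raises the barrier, counted from the reactant at its lowest located minimum, by 1.7 kcal/mol. Likewise, going from B3LYP-D3(BJ)/def2-SVP to ωB97X-D/def2-SVP//B3LYP-D3(BJ)/def2-SVP, in electronic energy in the gas phase, raises the barrier, counted from the reactant at its lowest located minimum, by 8.3 kcal/mol.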